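Which bonds are made and which are lost when the two molecules of `C[N:3]=[N+:8]=[N-:7].CCS(=O)(=O)[C:9]#[N:2]>>CCS(=O)(=O)[c:9]1[n:3](C)[n:8][n:7][n:2]1` become one, and what stands at the reacting atoms?

N3-C9 and N7-N2 are the two bonds that have to be made, and the drawing breaks none outright. The step drawn here, read from left to right, is a 1,3-dipolar cycloaddition of an organic azide to a cyano group.

The azide is methyl azide, `C[N:3]=[N+:8]=[N-:7]`, a chain of three nitrogen atoms. N3 bears the methyl group, N8 in the middle has the formal positive charge, and N7 at the free end has the formal negative charge. The partner is ethanesulfonyl cyanide, `CCS(=O)(=O)[C:9]#[N:2]`: C9 is triple-bonded to N2 and single-bonded to the sulfur, which carries two oxygen atoms and an ethyl group. The product, `CCS(=O)(=O)[c:9]1[n:2][n:7][n:8][n:3]1C`, is a tetrazole, a five-membered ring of one carbon and four nitrogen atoms, and it bears no formal charges. The new N3-C9 bond links the atom bearing the methyl group to the carbon bearing the sulfonyl group, so the two substituents stand on neighbouring ring atoms. The new N7-N2 bond joins the other ends of the two chains. C9-N2, a triple bond in the cyanide, is a ring bond in the product, and N8-N7, part of the azide chain, is a ring bond too.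

The two levels differ in how the energy is computed, not in the structures: the geometries are those of B3LYP-D3(BJ)/def2-SVP; reaction energies are differences between the separate, relaxed molecules of the two sides; the comparison is of electronic energies in the gas phase. The reaction energy of this step is -40.5 kcal/mol at M06-2X/def2-TZVP, -42.9 kcal/mol at ωB97M-V/def2-TZVP, a shift of -2.4 kcal/mol. Among the 31 steps counted for this class, the median shift is -3.2 kcal/mol and eight of ten fall between -4.2 kcal/mol and -2.4 kcal/mol; this step, one of those counted, lies at the upper end of that span. As to a further step of the class, take 3.2 kcal/mol off the value at M06-2X/def2-TZVP, and the result estimates that step's reaction energy at ωB97M-V/def2-TZVP, allowing 1.0 kcal/mol (how far that span reaches from its median); what the margin covers is the shift's spread among the counted steps, not the error of either level. On this step: -40.5 kcal/mol less 3.2 kcal/mol gives -43.7 kcal/mol; the calculation at ωB97M-V/def2-TZVP has -42.9 kcal/mol; the difference, 0.8 kcal/mol, is inside the margin; taken over unchanged, the value at M06-2X/def2-TZVP would lie 2.4 kcal/mol from the one at ωB97M-V/def2-TZVP.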